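`[C-:4]#[O+:3].C/C=[C:2](\N)[NH:6]O`

Two bonds have to be made and one broken: C4-C2 forms, N6-C4 forms, and N6-C2 breaks. The partners are carbon monoxide, `[C-:4]#[O+:3]`, and the enamine-like molecule `C/C=[C:2](\N)[NH:6]O`, in which C2 carries an amino group, the alkene carbon and the nitrogen N6 with its hydroxyl group. In the product `C/C=[C:2](\N)[C:4](=[O:3])[NH:6]O` the carbon C4 stands between C2 and N6, and it keeps its oxygen O3 as a carbonyl group.

What does the saddle point look like? C2, C4 and N6 form a three-membered ring of reacting atoms there, and O3 is attached to C4 outside that ring.

How high is the climb to such an arrangement? A convention comes before any energy: barriers are counted from the separated molecules; unless something else is named they are given in electronic energy, in the gas phase, at B3LYP-D3(BJ)/def2-SVP. The saddle point and the minima on both sides were optimised at that level, and every other level named below is a single point on those structures. For the insertion the calculation finds a barrier in electronic energy above the separated molecules at B3LYP-D3(BJ)/def2-SVP in the gas phase that comes to 57.3 kcal/mol.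

What does the barrier come to when the dispersion term is left out of the name and the basis set is kept? This second level yields a barrier in electronic energy above the separated molecules at B3LYP/def2-SVP//B3LYP-D3(BJ)/def2-SVP in the gas phase that comes to 60.5 kcal/mol. As for the shift, in electronic energy in the gas phase, the change from B3LYP-D3(BJ)/def2-SVP to B3LYP/def2-SVP//B3LYP-D3(BJ)/def2-SVP raises the barrier, counted from the separated molecules, by 3.2 kcal/mol.

What does the third level say, which differs from the geometry's own in both parts of its name? Here the single points lead to a barrier in electronic energy above the separated molecules at ωB97M-V/def2-TZVP//B3LYP-D3(BJ)/def2-SVP in the gas phase that comes to 68.8 kcal/mol. Set against the geometry's own level, in electronic energy in the gas phase, the change from B3LYP-D3(BJ)/def2-SVP to ωB97M-V/def2-TZVP//B3LYP-D3(BJ)/def2-SVP raises the barrier, counted from the separated molecules, by 11.5 kcal/mol.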